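`CC[S:5]C.CC(C)[C:3](=[O:2])[O:6][OH:4]`

Let us begin at the sulfur: S5 carries an ethyl group and a methyl group. Across from it, C3 carries an isopropyl group, the carbonyl oxygen O2 and the peroxy oxygen O6, and O6 is joined to O4, which bears H4. The step as drawn is `CC[S:5]C.CC(C)[C:3](=[O:2])[O:6][OH:4]>>CC[S@:5](C)=[O:4].CC(C)[C:3]([OH:2])=[O:6]`. The step drawn here, read from left to right, is an oxidation of a sulfide or thiophene at sulfur by a peracid. Reading the two sides, we see that S5-O4 forms and H4-O2 forms, while O4-O6 and O4-H4 break. C3-O2 drops to a single bond and O6-C3 rises to a double bond.

What would we say from the structures alone? The forecaster pictured one concerted motion. The forecaster reasoned that the lone pair on S5 would push into the weak oxygen-oxygen bond at O4 while H4 slid over to O2. One would expect no charged intermediate, and that should keep the barrier low. The forecaster judged the sulfur to be strongly nucleophilic, with its approach to O4 expected to be easy. For the energy of the whole step, the forecaster reasoned that a weak oxygen-oxygen single bond would be traded for a very strong sulfur-oxygen bond. The move of H4 onto a carboxylic acid oxygen should also help, so the step should be strongly downhill.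

Before any number, we fix our terms: unless something else is named, an energy here is an electronic energy at ωB97M-V/def2-TZVP on geometries from B3LYP-D3(BJ)/def2-SVP in the gas phase, and a barrier is counted from the separated molecules. How high is the saddle point? The calculation gives a 15.0 kcal/mol barrier in electronic energy above the separated molecules at ωB97M-V/def2-TZVP//B3LYP-D3(BJ)/def2-SVP in the gas phase. The blind forecast of 12.0 kcal/mol for the barrier in electronic energy above the separated molecules at ωB97M-V/def2-TZVP//B3LYP-D3(BJ)/def2-SVP in the gas phase lies 3.0 kcal/mol under the calculated value.

Now we walk through the kinds of energy, one at a time. With zero-point energy included, we arrive at a 14.9 kcal/mol barrier in electronic energy with zero-point energy above the separated molecules at ωB97M-V/def2-TZVP//B3LYP-D3(BJ)/def2-SVP in the gas phase. For the enthalpy we write a 14.9 kcal/mol barrier in enthalpy above the separated molecules at ωB97M-V/def2-TZVP//B3LYP-D3(BJ)/def2-SVP in the gas phase. The free energy of activation is the difference in free energy between the transition state and the reactants, the quantity that enters the rate of a step. On the board it stands as a 25.7 kcal/mol barrier in free energy (harmonic, 1 atm) above the separated molecules at ωB97M-V/def2-TZVP//B3LYP-D3(BJ)/def2-SVP in the gas phase. Treating the low modes differently takes us to a 27.3 kcal/mol barrier in free energy (low modes after Grimme, 1 atm) above the separated molecules at ωB97M-V/def2-TZVP//B3LYP-D3(BJ)/def2-SVP in the gas phase. Switching the standard state, we have a 23.8 kcal/mol barrier in free energy (harmonic, 1 M) above the separated molecules at ωB97M-V/def2-TZVP//B3LYP-D3(BJ)/def2-SVP in the gas phase. The same switch with the treated low modes leaves us at a 25.4 kcal/mol barrier in free energy (low modes after Grimme, 1 M) above the separated molecules at ωB97M-V/def2-TZVP//B3LYP-D3(BJ)/def2-SVP in the gas phase.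

Where does the step lead? We get a reaction energy of -52.0 kcal/mol in electronic energy between the minima at the two ends of the path at ωB97M-V/def2-TZVP//B3LYP-D3(BJ)/def2-SVP in the gas phase. We also get a reaction energy of -41.3 kcal/mol in electronic energy between the minima at the two ends of the path at B3LYP-D3(BJ)/def2-SVP in the gas phase. The calculation finds a reaction energy of -44.1 kcal/mol in electronic energy between the separate, relaxed molecules of the two sides at ωB97M-V/def2-TZVP//B3LYP-D3(BJ)/def2-SVP in the gas phase. The blind forecast of -62.0 kcal/mol for the reaction energy in electronic energy between the separate, relaxed molecules of the two sides at ωB97M-V/def2-TZVP//B3LYP-D3(BJ)/def2-SVP in the gas phase lies 17.9 kcal/mol under the calculated value.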